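`C[S@:5](=[O:4])[CH2:8]/[CH:3]=[CH:7]/c1ccc(C(F)(F)F)cc1`

I start with the ring: five reacting atoms, S5, O4, C7, C3 and C8. The step as drawn is `C[S@:5](=[O:4])[CH2:8]/[CH:3]=[CH:7]/c1ccc(C(F)(F)F)cc1>>C[S:5][O:4][C@H:7](c1ccc(C(F)(F)F)cc1)[CH:3]=[CH2:8]`. S5 carries a methyl group and O4, and it is bonded to C8. C8 is joined to C3, C3 is double-bonded to C7, and C7 bears the benzene ring with the trifluoromethyl group. On the right of the arrow, C7-O4 forms and C8-S5 breaks. C3-C8 rises to a double bond, C7-C3 drops to a single bond, and S5-O4 drops to a single bond.

As drawn, from left to right, this step is a [2,3]-sigmatropic rearrangement of an allylic sulfoxide or selenoxide (the Mislow-Evans type).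

Now I have the bonds. What I lack is the height of the climb. How high is it? And what do I mean by it, when the kind of energy, the level and the medium can each be changed?

I fix the convention now: the level is ωB97M-V/def2-TZVP//B3LYP-D3(BJ)/def2-SVP in the gas phase and the energies are given in electronic energy, unless something else is named; a barrier is counted from the reactant at its lowest located minimum. I anchor everything on a barrier in electronic energy above the reactant at its lowest located minimum at ωB97M-V/def2-TZVP//B3LYP-D3(BJ)/def2-SVP in the gas phase that comes to 25.3 kcal/mol. One kind along, I write down a barrier in electronic energy with zero-point energy above the reactant at its lowest located minimum at ωB97M-V/def2-TZVP//B3LYP-D3(BJ)/def2-SVP in the gas phase that comes to 24.3 kcal/mol.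

The enthalpy of activation is the heat content of the saddle point minus that of the reactant, with zero-point and thermal vibrational terms included. Enthalpy itself brings a barrier in enthalpy above the reactant at its lowest located minimum at ωB97M-V/def2-TZVP//B3LYP-D3(BJ)/def2-SVP in the gas phase that comes to 24.1 kcal/mol. One kind on, I reach a barrier in free energy (harmonic, 1 atm) above the reactant at its lowest located minimum at ωB97M-V/def2-TZVP//B3LYP-D3(BJ)/def2-SVP in the gas phase that comes to 24.6 kcal/mol. The low modes are next, and I note a barrier in free energy (low modes after Grimme, 1 atm) above the reactant at its lowest located minimum at ωB97M-V/def2-TZVP//B3LYP-D3(BJ)/def2-SVP in the gas phase that comes to 24.5 kcal/mol. Switching the standard state gives a barrier in free energy (harmonic, 1 M) above the reactant at its lowest located minimum at ωB97M-V/def2-TZVP//B3LYP-D3(BJ)/def2-SVP in the gas phase that comes to 24.6 kcal/mol. The same switch on the low-mode treatment leaves a barrier in free energy (low modes after Grimme, 1 M) above the reactant at its lowest located minimum at ωB97M-V/def2-TZVP//B3LYP-D3(BJ)/def2-SVP in the gas phase that comes to 24.5 kcal/mol.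

That closes the kinds of energy. Now I hold the geometries fixed and change the level. With the saddle point and the minima on both sides kept as optimised at B3LYP-D3(BJ)/def2-SVP, the barrier in electronic energy above the reactant at its lowest located minimum in the gas phase comes to 12.3 kcal/mol at B3LYP-D3(BJ)/def2-SVP, 15.4 kcal/mol at B3LYP/6-31G(d), 14.2 kcal/mol at B3LYP-D3(BJ)/6-31G(d) and 25.3 kcal/mol at ωB97M-V/def2-TZVP. I take the two shifts one at a time. In electronic energy in the gas phase, the change from B3LYP-D3(BJ)/def2-SVP to B3LYP/6-31G(d)//B3LYP-D3(BJ)/def2-SVP raises the barrier, counted from the reactant at its lowest located minimum, by 3.1 kcal/mol. In electronic energy in the gas phase, the change from B3LYP-D3(BJ)/def2-SVP to B3LYP-D3(BJ)/6-31G(d)//B3LYP-D3(BJ)/def2-SVP raises the barrier, counted from the reactant at its lowest located minimum, by 1.9 kcal/mol.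

Last I put the molecule into a continuum. I begin with one solvent and two models. The barrier, counted from the reactant at its lowest located minimum, rises by 1.6 kcal/mol on the way from the gas phase into a conductor-like polarizable continuum model of toluene, at B3LYP-D3(BJ)/def2-SVP, in electronic energy. The barrier, counted from the reactant at its lowest located minimum, rises by 1.5 kcal/mol on the way from the gas phase into the SMD (solvation model based on density) continuum model of toluene, at B3LYP-D3(BJ)/def2-SVP, in electronic energy. I move to the other solvent and keep both models. The barrier, counted from the reactant at its lowest located minimum, rises by 3.0 kcal/mol on the way from the gas phase into a conductor-like polarizable continuum model of acetonitrile, at B3LYP-D3(BJ)/def2-SVP, in electronic energy. The barrier, counted from the reactant at its lowest located minimum, rises by 2.5 kcal/mol on the way from the gas phase into the SMD (solvation model based on density) continuum model of acetonitrile, at B3LYP-D3(BJ)/def2-SVP, in electronic energy.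

That leaves where the step leads.

The step has a -5.3 kcal/mol reaction energy in electronic energy between the minima at the two ends of the path at B3LYP-D3(BJ)/def2-SVP in the gas phase.

The step shows a 3.0 kcal/mol reaction energy in electronic energy between the minima at the two ends of the path at ωB97M-V/def2-TZVP//B3LYP-D3(BJ)/def2-SVP in the gas phase.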